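Which bonds change in the step `C[C:10]#[N+:9][N-:3][C:6](c1cccc(C#N)c1)=[C:7](C)[CH3:1]>>C/[CH:10]=[N:9]/[N:3]=[C:6](/c1cccc(C#N)c1)[C:7](C)=[CH2:1]`, and how large is its barrier? H1-C10 has to form, and H1-C1 has to break. The step drawn here, read from left to right, is a [1,6] shift of hydrogen from a methyl group, cis to the dipole on the far carbon of the vinyl group, to the nitrile carbon of an N-vinyl nitrile imine, giving an azine. This shift is one of two rival steps of this nitrile imine, and this calculation does not show it to beat the other, ring closure to a 4H-pyrazole. The reactant is a nitrile imine: C10 carries a methyl group and is triple-bonded to N9, which bears a formal positive charge, and N9 is joined to N3, which bears a formal negative charge. N3 is bonded to C6, which bears a phenyl ring with a cyano group in the meta position, and C6 is double-bonded to C7. C7 carries two methyl groups; C1 is the carbon of one of them, with H1 among its three hydrogens. Along the chain C1, C7, C6, N3, N9, C10, the two carbons that exchange H1 stand at the two ends. H1 leaves C1 and passes to C10. In the product C10 carries one hydrogen and one methyl group, and N9-C10, drawn triple in the reactant, is drawn double. C6-N3 rises to a double bond, C7-C6 drops to a single bond, and C1-C7 rises to a double bond. C1 is now a methylene end on C7. The product is drawn with no formal charges. Nothing was optimised in a solvent model: the gas-phase geometries are kept, and the energy in such a model is computed on them as they are; all barriers rest on electronic energies from B3LYP-D3(BJ)/def2-SVP; barriers are heights above the reactant at its lowest located minimum. For this step a barrier of 22.1 kcal/mol in the gas phase stands beside one of 21.4 kcal/mol in a conductor-like polarizable continuum model of acetonitrile; that makes a shift of -0.7 kcal/mol. Among the steps counted for the class, 99 in all, a median shift of -0.7 kcal/mol is found, and a span of -1.1 kcal/mol to -0.3 kcal/mol for eight of ten; this step, itself counted, lies within that span. With a further step of the class in view, the barrier in the gas phase less 0.7 kcal/mol serves as the estimate of the one in the conductor-like model of acetonitrile, plus or minus 0.4 kcal/mol, the span's greatest distance from the median; that margin is on the change of medium alone; more than half of the median shift is margin here (0.4 kcal/mol of 0.7 kcal/mol): the direction carries to a further step, the size much less so. Put to this step, the rule gives 22.1 kcal/mol less 0.7 kcal/mol, or 21.4 kcal/mol: to the tenth the barrier computed in the conductor-like model of acetonitrile; had nothing been taken off, 0.7 kcal/mol would lie between the two.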